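Let us start with the two bonds in `C[C:7](C)=[CH:4][CH2:5][O:1][S@@:9](=O)c1ccc(C#N)cc1>>C[C:7](C)([CH:4]=[CH2:5])[S:9](=O)(c1ccc(C#N)cc1)=[O:1]`: C7-S9 forms and C5-O1 breaks. We read the left side along the chain. C7 holds two methyl groups and is double-bonded to C4; C4 is joined to C5, a methylene carbon; C5 holds O1, and O1 holds S9. S9 also carries a second oxygen and the benzene ring with the cyano group. On the right, S9 is joined to C7, and both oxygens are drawn double to it. C4-C5 rises to a double bond, C7-C4 drops to a single bond, and O1-S9 rises to a double bond. Nothing enters and nothing leaves, so the two sides are isomers. O1 departs from one end of the three-carbon unit and S9 arrives at the other end. At the transition state the reacting atoms form a ring of five atoms.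

The step drawn here, read from left to right, is a [2,3] rearrangement of an allyl sulfinate to an allyl sulfone.

What is open? How high does the saddle point stand above the reactant? How does that figure respond to the level we pick, and to the medium? And where does the path end, relative to where it began?

We fix the convention here: the setting, unless another is named: electronic energy, ωB97M-V/def2-TZVP//B3LYP-D3(BJ)/def2-SVP, the gas phase, with a barrier measured from the reactant at its lowest located minimum. The calculation gives a barrier of 32.7 kcal/mol above the reactant at its lowest located minimum, in electronic energy at ωB97M-V/def2-TZVP//B3LYP-D3(BJ)/def2-SVP in the gas phase.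

Now we keep the geometries and change only the level. With the saddle point and the minima on both sides kept as optimised at B3LYP-D3(BJ)/def2-SVP, the barrier in electronic energy above the reactant at its lowest located minimum in the gas phase comes to 30.4 kcal/mol at B3LYP-D3(BJ)/def2-SVP, 29.4 kcal/mol at B3LYP-D3(BJ)/6-31G(d), 24.9 kcal/mol at B3LYP-D3(BJ)/def2-TZVP, 37.3 kcal/mol at ωB97X-D/def2-SVP and 32.7 kcal/mol at ωB97M-V/def2-TZVP.

We can read these one at a time against the level of the geometry itself. Going from B3LYP-D3(BJ)/def2-SVP to B3LYP-D3(BJ)/6-31G(d)//B3LYP-D3(BJ)/def2-SVP, in electronic energy in the gas phase, moves the barrier, counted from the reactant at its lowest located minimum, by 1.0 kcal/mol: the two values count as about the same. Next, going from B3LYP-D3(BJ)/def2-SVP to B3LYP-D3(BJ)/def2-TZVP//B3LYP-D3(BJ)/def2-SVP, in electronic energy in the gas phase, lowers the barrier, counted from the reactant at its lowest located minimum, by 5.5 kcal/mol. Then, going from B3LYP-D3(BJ)/def2-SVP to ωB97X-D/def2-SVP//B3LYP-D3(BJ)/def2-SVP, in electronic energy in the gas phase, raises the barrier, counted from the reactant at its lowest located minimum, by 6.9 kcal/mol.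

Last on the board come the continuum models, two for each of two media. At B3LYP-D3(BJ)/def2-SVP, in electronic energy, a conductor-like polarizable continuum model of acetonitrile in place of the gas phase lowers the barrier, counted from the reactant at its lowest located minimum, by 3.6 kcal/mol. Beside it, at B3LYP-D3(BJ)/def2-SVP, in electronic energy, the SMD (solvation model based on density) continuum model of acetonitrile in place of the gas phase lowers the barrier, counted from the reactant at its lowest located minimum, by 2.8 kcal/mol.

The other medium has the same pair of models. At B3LYP-D3(BJ)/def2-SVP, in electronic energy, a conductor-like polarizable continuum model of toluene in place of the gas phase lowers the barrier, counted from the reactant at its lowest located minimum, by 1.9 kcal/mol. Beside that, at B3LYP-D3(BJ)/def2-SVP, in electronic energy, the SMD (solvation model based on density) continuum model of toluene in place of the gas phase moves the barrier, counted from the reactant at its lowest located minimum, by 0.9 kcal/mol: the two values count as about the same.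

That leaves the far end of the path, the product with S9 on C7. The calculation finds a 3.3 kcal/mol reaction energy between the minima at the two ends of the path, in electronic energy at B3LYP-D3(BJ)/def2-SVP in the gas phase. It also finds a -9.4 kcal/mol reaction energy between the minima at the two ends of the path, in electronic energy at ωB97M-V/def2-TZVP//B3LYP-D3(BJ)/def2-SVP in the gas phase.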